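Read as drawn, the reaction `CC(=O)[C@:2]1(C(F)(F)F)[CH2:8][C:1](=O)[O:9]1>>CC(=O)[C:2](C(F)(F)F)=[CH2:8].O=[C:1]=[O:9]` has an acetyl group and a trifluoromethyl group on C2, and neither group stands on C8 or C1. The step drawn here, read from left to right, is a loss of carbon dioxide from a beta-lactone ([2+2] cycloreversion to an alkene). The reactant holds one four-membered ring. C2, C8, C1 and O9 make up that ring. Besides its two groups, C2 carries the ring oxygen O9 and the ring carbon C8, and the reactant draws it as a stereocentre. C8 is a methylene carbon with two hydrogens and no other substituent. C1 is the ring carbonyl carbon: it holds a doubly bonded oxygen outside the ring, and its single bonds run to O9 and C8. The product side has two separate molecules. One is carbon dioxide, built from C1, O9 and the carbonyl oxygen of the ring. The other is an open-chain ketone whose alkene has C8 as its methylene end. C8-C1 breaks, and C2-O9 breaks. C8-C2 rises to a double bond, the carbon-carbon double bond of that ketone. O9-C1 rises to a double bond, and C1 on the product side holds two doubly bonded oxygens. The stereocentre drawn at C2 is gone on the product side. One set of geometries, optimised at B3LYP-D3(BJ)/def2-SVP, serves both levels; the comparison is of electronic energies in the gas phase; a reaction energy is the difference between the separate, relaxed molecules of the two sides. For this step the calculation gives a reaction energy of -16.8 kcal/mol at B3LYP/def2-SVP and of -12.9 kcal/mol at B3LYP-D3(BJ)/def2-SVP: a shift of +3.9 kcal/mol. Among the 172 steps counted for this class, shifts run from +3.4 kcal/mol to +4.8 kcal/mol in eight cases of ten, with a median of +4.2 kcal/mol; this step, one of those counted, lies inside that span. On a further step of the class, its reaction energy at B3LYP/def2-SVP plus 4.2 kcal/mol stands for the one at B3LYP-D3(BJ)/def2-SVP, give or take 0.8 kcal/mol, that span's farthest reach from its median; the margin tells how well the one level can stand in for the other in this class, not how accurate either is. This step by the rule: -16.8 kcal/mol plus 4.2 kcal/mol comes to -12.6 kcal/mol; the calculation at B3LYP-D3(BJ)/def2-SVP has -12.9 kcal/mol, a gap of 0.3 kcal/mol, inside the margin.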